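The bonds to be made and broken are read from `COC(=O)[N-:5][N+:6](C)=[CH2:8].c1ccc([C:4]#[CH:2])nc1>>COC(=O)[N:5]1[N:6](C)[CH2:8][C:4](c2ccccn2)=[CH:2]1`. The step drawn here, read from left to right, is a 1,3-dipolar cycloaddition of an azomethine imine to an alkyne. Two bonds form, C8-C4 and N5-C2, and the drawing shows none that breaks outright. C8-N6 drops to a single bond, and C4-C2 drops from a triple to a double bond. The azomethine imine is a chain of three atoms, N5, N6 and C8. N5 carries the formal negative charge and a methoxycarbonyl group, whose carbonyl carbon is the atom bonded to N5. N6 carries the formal positive charge and a methyl group. C8 is a methylene end, double-bonded to N6. The second molecule is a pyridine ring with an ethynyl group on the ring carbon next to the ring nitrogen. C4 is the alkyne carbon attached to that ring, and C2 is the terminal alkyne carbon, which bears one hydrogen. The product holds a five-membered ring of N5, N6, C8, C4 and C2, and it carries no formal charges. In that ring N5 and N6 are bonded to each other, C8 is a methylene group, and the pyridine ring stands on C4, next to C8. The alkene hydrogen on C2 lies next to N5. Each barrier stands above the separated molecules; every barrier here is an electronic energy at B3LYP-D3(BJ)/def2-SVP; the geometries are those optimised in the gas phase, and a solvent model enters by single-point energies on them. This step has a barrier of 6.8 kcal/mol in a conductor-like polarizable continuum model of acetonitrile and one of 5.8 kcal/mol in the SMD (solvation model based on density) continuum model of acetonitrile: a change of -1.0 kcal/mol. Among the steps counted for the class, 207 in all, the shifts centre on a median of -0.7 kcal/mol, with eight of ten inside -1.3 kcal/mol to -0.3 kcal/mol; this step is one of the counted; it lies within that span. If a further step of this class is in question, its barrier in the conductor-like model of acetonitrile less 0.7 kcal/mol stands for the one in the SMD model of acetonitrile; the margin that goes with the estimate is 0.6 kcal/mol, the farthest that the span runs from its median; the margin speaks of the shift alone and leaves open whether either model is right; more than half of the median shift is margin here (0.6 kcal/mol of 0.7 kcal/mol): the direction carries to a further step, the size much less so. With this step's own numbers the rule reads 6.8 kcal/mol less 0.7 kcal/mol, or 6.1 kcal/mol, beside 5.8 kcal/mol computed in the SMD model of acetonitrile, a distance of 0.3 kcal/mol, inside the margin; had nothing been taken off, 1.0 kcal/mol would lie between the two.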